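Read off the drawing of `C1CC1[C:2]#[N+:8][O-:4].O=C/[CH:6]=[CH:7]/Cl>>O=C[C@@H:6]1[C:2](C2CC2)=[N:8][O:4][C@H:7]1Cl`, a cyclopropyl ring sits on C2, the carbon end of the nitrile oxide, and that ring is the only group on this carbon. C2 is triply bonded to N8, which carries the formal plus charge, and N8 is bonded to O4, which carries the formal minus charge. So the nitrile oxide offers a chain of three atoms, with a carbon at one end and an oxygen at the other. The other molecule is a small alkene with two different ends. C6 bears the formyl group and one hydrogen; C7 bears the chlorine and one hydrogen. The formyl group and the chlorine are drawn on opposite sides of the double bond.

Which end goes where? The product as drawn settles that: C2 ends up bonded to C6, the carbon with the formyl group, and O4 ends up bonded to C7, the carbon with the chlorine. Two bonds form, C2-C6 and O4-C7. C6-C7 drops to a single bond. C2-N8 stands as a double bond in the product, the formal charges on N8 and O4 are gone, and O4 stays bonded to N8. The five atoms C2, N8, O4, C7 and C6 now make up a ring. Every atom of both molecules stays in the product, the chlorine on C7 and the formyl group on C6. For anyone planning to use this ring, those two groups stand on neighbouring ring carbons, and C6 and C7 are both stereocentres as drawn. The cyclopropyl ring on C2 comes through intact.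

At the saddle point the reacting atoms form a ring of five atoms, with the formyl group s-trans to the reacting C6-C7 double bond. How high is the barrier to reach it?

Energies are electronic, at B3LYP-D3(BJ)/def2-SVP; the barrier is counted from the complex of the two partners; each number in a solvent rests on single points at the gas-phase geometries and is set against the gas phase; 0.5 kcal/mol or less counts as about the same. For this saddle point the calculation finds a barrier of 14.7 kcal/mol in the gas phase. For acetonitrile, the conductor-like model lowers the barrier by 0.7 kcal/mol; SMD lowers it by 0.6 kcal/mol. For toluene, the conductor-like model lowers the barrier by 0.4 kcal/mol; SMD raises it by 0.2 kcal/mol: both count as about the same as in the gas phase. Between the two solvents in the conductor-like model the barrier differs by 0.3 kcal/mol, which counts as about the same. By charge is meant the IAO charge. The labelled atoms are C2, N8 and O4 of the nitrile oxide and C6 and C7 of the alkene; C2-C6 and O4-C7 are the new bonds, and C2-N8, C6-C7 and O4-N8 are the existing bonds that change in order, though O4-N8 changes only in its computed order. Signs aside, the labelled atoms bear about as much charge at the transition state as at the reactant end of the path. In every 100 steps computed alike whose labelled atoms bear about as much charge, signs aside, at the transition state, acetonitrile in the conductor-like model lowers the barrier in 51, raises it in 16 and leaves it about the same in 33: this step belongs to the 51 with the lower barrier; in SMD acetonitrile lowers this step's barrier.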